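The reaction as drawn, `CC[CH2:6][C:9]1([Se@@:8](C)=[O:4])CCC1>>CC[CH:6]=[C:9]1CCC1.C[Se:8][OH:4]`, puts a selenium atom bearing a methyl group and a doubly bonded oxygen on a cyclobutane carbon, and an ethyl group on the methylene carbon next to it. As drawn, from left to right, this step is a selenoxide syn elimination. The ring carbon is C9, a quaternary centre joined to its two ring neighbours, to Se8 and to C6. The oxygen on Se8 is O4, and H6 is one of the two hydrogens on C6. The H6-O4 bond forms and H6-C6 breaks. C9-Se8 breaks in the same step, and C6-C9 rises to a double bond. The alkene `CC[CH:6]=[C:9]1CCC1` has that new double bond outside the four-membered ring, with C6 now bearing the ethyl group and one hydrogen, and C9 bearing its two ring neighbours. The other product, `C[Se:8][OH:4]`, has a single bond from Se8 to O4, and O4 now bears the former H6. Both barriers are electronic energies in the gas phase, counted from the reactant at its lowest located minimum, on geometries from B3LYP-D3(BJ)/def2-SVP. The barrier of this step: 20.5 kcal/mol at B3LYP-D3(BJ)/def2-SVP; 23.0 kcal/mol at B3LYP-D3(BJ)/def2-TZVP; the move, +2.5 kcal/mol. Computed alike, 151 steps of its class show a median move of +2.6 kcal/mol; eight of ten of those steps lie between +1.6 kcal/mol and +3.2 kcal/mol: this step lies inside that span. Take the barrier at B3LYP-D3(BJ)/def2-SVP of a next step computed alike and add the median of its class; the barrier at B3LYP-D3(BJ)/def2-TZVP should lie within 1.0 kcal/mol of that: the sum lay that near in eight of ten or more of the steps counted. By themselves this step's two barriers differ by 2.5 kcal/mol; counting the median in, the sum is 23.1 kcal/mol, the distance 0.1 kcal/mol: within the allowance. This step is itself among the 151 steps counted.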